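How far along its path does the saddle point of this step lie, and does the step go with the others of its class?

Let us start with what the drawing puts on and next to the reacting atoms: `[BH3-:9][NH3+:5].C[C@@H](c1ccccn1)[CH:6]=[O:4]>>[BH2:9][NH2:5].C[C@@H](c1ccccn1)[CH2:6][OH:4]`. Two molecules stand on the left. In the one written at the start, a boron atom, B9, is joined to a nitrogen atom, N5. B9 carries three hydrogens, one of them named H9, and N5 also carries three hydrogens, one of them named H5. As drawn, B9 bears a formal negative charge and N5 a formal positive charge. The second molecule is an aldehyde: C6 is double-bonded to O4 and carries one hydrogen, and O4 has no other neighbour. The remaining neighbour of C6 is a stereocentre, a carbon that bears a methyl group, a hydrogen and a pyridine ring. The pyridine ring is attached through the ring carbon next to the ring nitrogen. That ring has six atoms, one of them nitrogen.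

As drawn, from left to right, this step is a transfer of two hydrogens from an amine borane to a carbonyl group.

Now follow the two named hydrogens. H9 starts on boron and ends on carbon: B9-H9 breaks and H9-C6 forms. H5 starts on nitrogen and ends on oxygen: H5-N5 breaks and H5-O4 forms. Two bonds form and two break, all in the same step. Six named atoms take part: B9, N5, H5, H9, C6 and O4. Two of them are the hydrogens that change partners, while B9 keeps N5 and C6 keeps O4. C6 and O4 are the two atoms of one carbonyl group, and C6-O4 drops to a single bond. On the right, C6 carries the former H9 beside its original hydrogen, O4 carries the former H5, and the organic product is an alcohol with its hydroxyl group on C6. The stereocentre, its methyl group and its pyridine ring are drawn unchanged, and no bond at that carbon forms or breaks. The other product keeps boron joined to nitrogen: B9 and N5 each carry two hydrogens, and neither bears a formal charge.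

Energies are electronic, at B3LYP-D3(BJ)/def2-SVP in the gas phase, counted from the complex of the two partners; how far a bond has come means the share made of its change in Wiberg bond order between the path's two ends. 7.4 kcal/mol up to the saddle point, -20.5 kcal/mol from end to end of the path. The saddle point has H5-O4 at 1.39 Å (bond order 0.27), H9-C6 at 1.40 Å (bond order 0.42), H5-N5 at 1.14 Å (bond order 0.62) and B9-H9 at 1.37 Å (bond order 0.52). At the saddle point the four forming and breaking bonds have come 37% of their way on the mean; its class, 235 steps computed alike, has a median of 38%, with eight of ten from 34% to 40%: this step lies inside that span. Of these steps the half with a reaction energy of -17.5 kcal/mol or under has its saddle points at a median of 36%, the other half at 39%: in this class the bonds have come less far at the saddle points of the more downhill steps; this step is of the more downhill half. The 167 classes computed alike, cut in three by their median reaction energies: in the most downhill third (-107.9 kcal/mol to -35.0 kcal/mol) the classes' saddle points lie at a median of 26%, in the middle third at 39%, in the third at the uphill end (-7.8 kcal/mol to +38.4 kcal/mol) at 51%; this step's class, at -17.5 kcal/mol, is of the middle third; for related steps textbooks know this direction, the more downhill the earlier the saddle point, as the Hammond postulate. A next step of this step's class has 4 points to allow for around the class's median: eight of ten or more of its steps keep within that; less far the more downhill that next step is.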